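Start with the groups on the ring, as drawn in `CO[C:3](=O)[C@:1]1(C)[CH:6]=[CH:9][C:7](c2cccnc2)=[CH:8]1>>CO[C:3](=O)[C@@H:8]1[C:1](C)=[CH:6][CH:9]=[C:7]1c1cccnc1`. The reactant has a ring of five carbons: C1, C6, C9, C7 and C8. C1 is the ring carbon with no double bond to it. It carries two groups: a methyl group and a methyl ester, joined through its carbonyl carbon, C3. That makes C1 a quaternary carbon and, as drawn, a stereocentre. The ring neighbours of C1 are C6 and C8. C6 and C9 each carry one hydrogen and are joined by a double bond. C7 carries a pyridine ring, attached through a carbon that is not next to the pyridine nitrogen. C7 is double-bonded to C8, which carries one hydrogen, so the pyridine ring stands on the ring carbon right beside C8.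

As drawn, from left to right, this step is a [1,5]-sigmatropic shift of an acyl group around a cyclopentadiene ring.

The group that travels is the ester, and it goes from C1 to its ring neighbour C8. C3-C8 forms and C3-C1 breaks: one bond made and one bond lost, as drawn. C3 keeps its carbonyl oxygen and its methoxy group. The double bonds of the ring change places. C1-C6 rises to a double bond and C7-C9 rises to a double bond, while C8-C7 drops to a single bond and C9-C6 drops to a single bond. None of the ring hydrogens moves: C6, C9 and C8 each keep theirs.

Now read the product. C8 is the ring carbon with no double bond to it, carrying the ester and its one hydrogen, and it is the stereocentre as drawn. C1 keeps the methyl group and is double-bonded to C6. C7 keeps the pyridine ring and is double-bonded to C9. The ester-bearing carbon therefore has the pyridine-bearing carbon on one side and the methyl-bearing carbon on the other. The ring is still a cyclopentadiene of five carbons, with its two double bonds joined through C9-C6. For a chemist with a pencil, that is the whole bookkeeping: one group carried one atom along the ring, and the arrows run around it.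

Energies are electronic, at B3LYP-D3(BJ)/def2-SVP in the gas phase, counted from the minimum at the reactant end of the path; how far a bond has come means the share made of its change in Wiberg bond order between the path's two ends. The barrier comes to 26.6 kcal/mol, the reaction energy to -5.9 kcal/mol. The saddle point has C3-C8 at 1.88 Å (bond order 0.43) and C3-C1 at 1.87 Å (bond order 0.45). On the mean the two forming and breaking bonds have come 49% of their way at the saddle point; the 138 steps of its class computed alike show a median of 50%, eight of ten between 48% and 52%: this step lies at the lower edge of that span, within a point of its end. Of these steps the half with a reaction energy of -1.4 kcal/mol or under has its saddle points at a median of 49%, the other half at 51%: in this class the bonds have come less far at the saddle points of the steps with the lower reaction energies; this step is of the half with the lower reaction energies. Three classes, computed alike and ordered by their median reaction energies, each with that median and, behind it, the median of how far the bonds have come at its saddle points: 30 steps of the kind a gas-phase four-centre addition of a single alcohol molecule across the two carbons of a ketene: -38.7 kcal/mol, 46%; 54 steps of the kind a transfer of two hydrogens from an amine borane to an imine: -19.8 kcal/mol, 38%; this step's own class, 138 steps: -1.4 kcal/mol, 50%. Within 2 points of the median of this step's class: there lie eight of ten or more of its steps, and so much a next step of the class has to allow for; less far the lower that next step's reaction energy.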